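Which bonds have to be made and broken in `C[C:4](=[CH2:8])[N-:9][N+:6]#[C:2]C(F)(F)F>>C[C:4]1=[N:9][N:6]=[C:2](C(F)(F)F)[CH2:8]1`, and what stands at the reacting atoms?

The step drawn here, read from left to right, is a 1,5-electrocyclisation of an N-vinyl nitrile imine.

The one bond to be made is C2-C8, and as drawn the step breaks no bond outright. C2-N6 drops from a triple to a double bond, C4-C8 drops to a single bond, and N9-C4 rises to a double bond. On the left stands an open chain with two formal charges: N9 is negative and N6 is positive. N9 is bonded to C4 and to N6, and N6 is joined by a triple bond to C2. C2 carries a trifluoromethyl group. C4 carries a methyl group and is the inner carbon of the vinyl unit, whose outer end, C8, is a methylene group. On the right stands a neutral molecule without formal charges, built on a five-membered ring of three carbons and two nitrogens. The ring runs C2, N6, N9, C4, C8 and back to C2, and C8 is its one carbon with two hydrogens.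

Electronic energies in the gas phase are used throughout; by reaction energy is meant the difference between the reactant and the product, each at its lowest located minimum; one set of geometries, optimised at B3LYP-D3(BJ)/def2-SVP, serves both levels.

The reaction energy of this step is -42.7 kcal/mol at B3LYP-D3(BJ)/def2-SVP, -54.8 kcal/mol at ωB97M-V/def2-TZVP; the shift is -12.1 kcal/mol.

For this class (133 counted steps), the shift has a median of -11.2 kcal/mol, eight of ten from -12.4 kcal/mol to -10.3 kcal/mol; this step is among those counted and lies inside that span.

On a further step of the class, the class's rule gives its reaction energy at ωB97M-V/def2-TZVP as the one at B3LYP-D3(BJ)/def2-SVP less 11.2 kcal/mol, give or take 1.2 kcal/mol, that span's farthest reach from its median; the margin is on the shift between the two levels alone, not on how accurate either level is.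

Applied to this step, the rule turns -42.7 kcal/mol into -53.9 kcal/mol (less 11.2 kcal/mol), against -54.8 kcal/mol at ωB97M-V/def2-TZVP; 0.9 kcal/mol apart, inside the margin.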